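How does the step `C[N-:5][N+:8]#[C:2]c1ccc(C#N)cc1.C[N:6]=[CH2:3]>>C[N:5]1[N:8]=[C:2](c2ccc(C#N)cc2)[N:6](C)[CH2:3]1` run, and how high is its barrier?

The ring in which the bonds change has five atoms: C2, N8 and N5 from one molecule, N6 and C3 from the other. The step drawn here, read from left to right, is a 1,3-dipolar cycloaddition of a nitrile imine to an imine. Partner A is `C[N-:5][N+:8]#[C:2]c1ccc(C#N)cc1`, which bears C2, N5 and N8, and partner B is `[CH2:3]=[N:6]C`, which bears C3 and N6. Two bonds form, C2-N6 and N5-C3. C2-N8 is drawn triple on the left and double on the right, and N6-C3 drops to a single bond. C2 carries a phenyl ring bearing a cyano group opposite the point of attachment, N5 and N6 each carry a methyl group, and C3 is a methylene end. Three questions are open: how far have the new bonds come at the transition state, which partner gives electrons, and what does it cost to bend each partner into shape?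

The transition state has lengths of 2.15 Å for C2-N6 and 2.57 Å for N5-C3 at the transition state. The ring closes with C2-N6 measuring 1.41 Å at the product end of the path and N5-C3 measuring 1.46 Å. How far does that take each bond? By bond order is meant the Wiberg bond order in the IAO basis, by charge the IAO charge, at B3LYP-D3(BJ)/def2-SVP. The new bonds have a C2-N6 bond order of 0.25 at the transition state and an N5-C3 bond order of 0.13. Beside them stand a C2-N8 bond order of 2.00 and an N6-C3 bond order of 1.81. The two forming bonds have made 18% of their change in bond order on average, and the transition state is early. What sequence do the two new bonds take? Along the path N5-C3 lags behind C2-N6, and the path runs in two stages through a single transition state, with no minimum between them.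

Which partner gives electrons? Partner B has given up 0.06 e of charge at the transition state, and partner A has taken up 0.06 e of charge at the transition state. Turning to the orbitals, the gap from the HOMO of partner B to the LUMO of partner A at B3LYP-D3(BJ)/def2-SVP, 4.7 eV, is smaller than the gap from the HOMO of partner A to the LUMO of partner B at B3LYP-D3(BJ)/def2-SVP, 5.6 eV.

For the energies, unless something else is named, barriers are counted from the separated molecules and given in electronic energy, in the gas phase, at ωB97M-V/def2-TZVP//B3LYP-D3(BJ)/def2-SVP. How high is the barrier? The calculation gives a barrier of 0.8 kcal/mol at ωB97M-V/def2-TZVP//B3LYP-D3(BJ)/def2-SVP in the gas phase, in electronic energy, above the separated molecules. The second count of the same climb is a barrier of 7.6 kcal/mol at ωB97M-V/def2-TZVP//B3LYP-D3(BJ)/def2-SVP in the gas phase, in electronic energy, above the complex of the two partners. What does bending each partner cost? The electronic distortion energy of partner B at B3LYP-D3(BJ)/def2-SVP in the gas phase, 0.9 kcal/mol, is smaller than that of partner A, 10.6 kcal/mol. Against that cost stands an electronic interaction energy of -14.4 kcal/mol between the two distorted partners at the transition state at B3LYP-D3(BJ)/def2-SVP in the gas phase. Where does the step end? It ends with a -68.5 kcal/mol reaction energy at ωB97M-V/def2-TZVP//B3LYP-D3(BJ)/def2-SVP in the gas phase, in electronic energy, between the separate, relaxed molecules of the two sides.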